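The reactant `C[NH:2][CH2:3][C:5](C)(O)[O:7]N` carries its reacting atoms in a short chain. The nitrogen N2 is bonded to the methylene carbon C3, C3 is bonded to the quaternary carbon C5, and C5 holds the oxygen O7, which in turn bears an amino group. In the product `C[NH:2][C:5](C)(O)[CH2:3][O:7]N` the two heteroatoms have changed places along the same carbon-carbon link. N2 now sits on C5, and O7 sits on C3. Reading the two drawings against one another gives the bond changes. C5-N2 and C3-O7 are the two new bonds, while C5-O7 and C3-N2 are the two bonds that break. The link between C3 and C5 is a single bond in both drawings. The reacting atoms N2, C3, C5 and O7 form a ring of four atoms at the transition state. The methyl and hydroxyl groups on C5 and the methyl group on N2 are drawn unchanged on both sides.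

How can the geometry and the height of such a saddle point be estimated before this reaction itself is treated? A set of related reactions supplies the reference. What makes these reactions one class: C5-N2 and C3-O7 form, and C5-O7 and C3-N2 break; one reactant molecule; the RGD1 data set, computed anew at B3LYP-D3(BJ)/def2-SVP. Nothing else is shared by rule. The numbers of the class are counted over the 52 reactions of this class from the RGD1 data set that we have computed anew, each with a path of our own that joins its two ends.

The lengths come next, taken bond by bond. What spread do the related saddle points show? For the two new bonds the set has a 90th-percentile C5-N2 length of 2.26 Å at the transition states of the class and a 10th-percentile C3-O7 length of 1.78 Å. For the two breaking bonds it has a 90th-percentile C5-O7 length of 2.44 Å, together with a median C3-N2 length of 1.68 Å and a 10th-percentile C3-N2 length of 1.59 Å. How do the estimates drawn from this set stand for the present case? For the nitrogen shift onto the quaternary carbon, the class card's estimate of 1.69 Å for C5-N2 at the transition state, made without this reaction, came out 0.12 Å too short. For the oxygen shift onto the methylene carbon, the class card's estimate of 2.27 Å for C3-O7 at the transition state, made without this reaction, came out 0.16 Å too long. On the breaking side, the class card's estimate of 2.32 Å for C5-O7 at the transition state, made without this reaction, came out 0.04 Å too short, and the class card's estimate of 1.68 Å for C3-N2 at the transition state, made without this reaction, came out exactly right. The optimised saddle point of this reaction itself has 1.81 Å for C5-N2 and 2.11 Å for C3-O7 and 2.36 Å for C5-O7 and 1.68 Å for C3-N2 at the transition state. Of the two contacts of O7, C5-O7 at the transition state, 2.36 Å, is longer than C3-O7, 2.11 Å.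

How far has each bond come at this point? For this question, by bond order is meant the Wiberg bond order in the IAO basis, at B3LYP-D3(BJ)/def2-SVP. On that scale, at the transition state, C5-N2 is less advanced than C5-O7, and at the transition state, C3-O7 is less advanced than C5-N2. Between the two breaking bonds, at the transition state, C5-O7 is further along than C3-N2. As for its place along the path, the transition state is central.

Only now do the energies enter. For them, the level is ωB97M-V/def2-TZVP//B3LYP-D3(BJ)/def2-SVP in the gas phase and the energies are given in electronic energy, unless something else is named; a barrier is counted from the minimum at the reactant end of the path. The anchor is a median barrier of the class of 80.5 kcal/mol in electronic energy above the minimum at the reactant end of the path. What does it yield for the present reaction? In the comparison with the calculation, the class card's estimate of 80.3 kcal/mol for the barrier in electronic energy above the minimum at the reactant end of the path at ωB97M-V/def2-TZVP//B3LYP-D3(BJ)/def2-SVP in the gas phase, made without this reaction, came out 6.4 kcal/mol too low. How reliable is this way of estimating over the set itself? The test gives a mean absolute error of 4.8 kcal/mol for the card's own estimate of the barrier in electronic energy (the median of the other members), each member left out in turn. For this reaction the calculation finds a barrier of 86.7 kcal/mol in electronic energy above the minimum at the reactant end of the path at ωB97M-V/def2-TZVP//B3LYP-D3(BJ)/def2-SVP in the gas phase. The two isomers are separated by a reaction energy of 3.0 kcal/mol in electronic energy between the minima at the two ends of the path at ωB97M-V/def2-TZVP//B3LYP-D3(BJ)/def2-SVP in the gas phase.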